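Consider the fragmentation `C[C:7](=[CH2:9])[CH:3](N)[CH:8](C)[CH3:4]>>C[CH:8]=[CH2:4].C[C:7]([CH3:9])=[CH:3]N`, in which `[CH2:9]=[C:7](C)[CH:3](N)[CH:8](C)[CH3:4]` gives `[CH2:4]=[CH:8]C` and `C[C:7]([CH3:9])=[CH:3]N`. The RGD1 data set gives the saddle point and the energies: electronic energies at B3LYP-D3/TZVP in the gas phase, each side as the set optimised it, each molecule on its own. Ours, on the set's geometries, are the bond orders (Wiberg, IAO basis) and the IAO charges, at B3LYP-D3(BJ)/def2-SVP. The set assigned the saddle point to this reaction with a trained classifier, and it reports no path followed from it at a DFT level. How high is the barrier above the reactant, and which of the two bonds to the migrating hydrogen, H4-C4 or C9-H4, is further along at the transition state?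

The solution begins with the drawn structures. In the reactant H4 sits on the methyl carbon C4, which is bonded to C8, and C8 is bonded to C3, the carbon that bears the amino group. C3 is bonded to C7, and C7 carries the methylene carbon C9 by a double bond. In the products the former H4 is bonded to C9. The bond C9-H4 forms, H4-C4 breaks and C3-C8 breaks. C8-C4 rises to a double bond, C7-C3 rises to a double bond, and C9-C7 drops to a single bond. The reacting atoms C9, H4, C4, C8, C3 and C7 form a ring of six atoms at the transition state.

Where does H4 stand between its two carbons? The optimised saddle point has a C9-H4 distance of 1.44 Å at the transition state and an H4-C4 distance of 1.34 Å. How far has each of these bonds changed? In terms of bond order, C9-H4 has made 43% of its change in bond order, and H4-C4 has made 47% of its change in bond order. On the comparison asked for: at the transition state, H4-C4 and C9-H4 are about equally far along. What of the breaking carbon-carbon bond? Here C3-C8 has made 63% of its change in bond order at the transition state.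

What does the step cost? The calculation finds a 52.8 kcal/mol barrier above the reactant. The two sides are set apart by a 16.8 kcal/mol reaction energy. For the back reaction there is a reverse barrier above the separate products that comes to 36.0 kcal/mol.

In short: a barrier of 52.8 kcal/mol above the reactant at B3LYP-D3/TZVP; H4-C4 and C9-H4 equally far along at the transition state.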